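What happens, bond by bond, in the step `C[CH:5]=O.[H]/[N:1]=[CH:2]/ON>>C[C:5](=O)[NH:1][CH2:2]ON`, and how high is its barrier?

C5 is the carbonyl carbon of the aldehyde `C[CH:5]=O`: it carries a methyl group, the carbonyl oxygen and H5. In the imine `[H]/[N:1]=[CH:2]/ON`, N1 carries a hydrogen, and C2, at the other end of the double bond, carries the aminooxy group. C5-N1 and H5-C2 are the new bonds, C5-H5 breaks, and C2-N1 drops to a single bond. At the transition state the reacting atoms form a ring of four atoms.

The forecaster reasoned that H5 would have to pass around the side of a tight ring of bonds with poor orbital alignment, and it expected a penalty for that. It reasoned that the aminooxy group on C2 would make N1 a better nucleophile and ease that penalty without removing it. The forecaster pictured N1 reaching C5 first, with H5 pushed toward C2 only then. The C5-N1 bond would be largely formed with H5 in flight, so the transition state should be late. The path should run in two stages through one saddle point, an addition and then a hydrogen shift. The forecaster expected C5-H5 to change first within the hydrogen transfer, with H5-C2 closing behind it.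

What follows is electronic energy at B3LYP-D3(BJ)/def2-SVP in the gas phase wherever nothing else is named, with each barrier counted from the complex of the two partners. Bond orders are Wiberg bond orders in the IAO basis.

The bonds to watch along the path are C5-N1, H5-C2 and C5-H5, and at 4% of the stretch of the path in which the bonds change the electronic energy at B3LYP-D3(BJ)/def2-SVP in the gas phase is 23.2 kcal/mol above the complex of the two partners, with H5-C2 at 2.14 Å (bond order 0.01), C5-N1 at 2.10 Å (0.17), C5-H5 at 1.12 Å (0.88).

Do the bonds change together or one after the other? The blind forecast that C5-H5 would change before H5-C2 along the path does not hold: along the path C5-H5 and H5-C2 change together. Bond by bond, C5-H5 is half changed at 52% of the stretch of the path in which the bonds change, and H5-C2 is half changed at 55% of that stretch. For the new bond at N1, C5-N1 is half changed at 43% of that stretch.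

How many stages does the path have? The blind forecast that the path would run in two stages does not hold: the path runs in one stage.

Where does the transition state lie? The transition state lies at 49% of the stretch of the path in which the bonds change. The blind forecast that the transition state would be late does not hold: judged by how far the bond changes have come, the transition state is central. C5-N1 is further along than H5-C2 at the transition state.

The climb to the saddle point comes out as a barrier of 55.0 kcal/mol in electronic energy above the complex of the two partners at B3LYP-D3(BJ)/def2-SVP in the gas phase. Beside it stands a barrier of 57.1 kcal/mol in electronic energy above the complex of the two partners at ωB97M-V/def2-TZVP//B3LYP-D3(BJ)/def2-SVP in the gas phase. As for the height, the blind forecast of 40.0 kcal/mol for the barrier in electronic energy above the complex of the two partners at B3LYP-D3(BJ)/def2-SVP in the gas phase was 15.0 kcal/mol too low.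

Now C5-N1, H5-C2 and C5-H5 again: at 49% of the stretch of the path in which the bonds change the electronic energy at B3LYP-D3(BJ)/def2-SVP in the gas phase is 55.0 kcal/mol above the complex of the two partners, with H5-C2 at 1.61 Å (bond order 0.27), C5-N1 at 1.66 Å (0.67), C5-H5 at 1.31 Å (0.54).

At 49% of that stretch the path is not yet at its end: the energy there lies 80.1 kcal/mol above the minimum at the product end of the path. The calculation gives a reaction energy of -25.1 kcal/mol in electronic energy between the minima at the two ends of the path at B3LYP-D3(BJ)/def2-SVP in the gas phase.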